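The bonds to make and break can be read from `C=[C:4](/[N:1]=[N:3]/C)[C:2](N)=O>>C=[C:4]=[N:1][N:3](C)[C:2](N)=O`: C2-N3 forms and C2-C4 breaks. A carbon-nitrogen bond forms, a carbon-carbon bond breaks, a carbon-nitrogen single bond becomes a double bond and a nitrogen-nitrogen double bond becomes a single bond: this pattern the step shares with the other members of its class, steps that start from one molecule, all from a public data set, all recomputed at one level. For the class it counts which bonds change and which of them share an atom, nothing else in the molecule; no member has more than 10 non-hydrogen atoms.

What does the reactant hold at these atoms? It is a primary amide with an azo unit on the carbon next to the carbonyl. C2 is the carbonyl carbon, and it bears the oxygen, an amino group and C4. C4 carries a terminal methylene group through a double bond and is joined to N1 through a single bond. N1 and N3 share the double bond of the azo unit, and N3 bears a methyl group.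

What becomes of the bonds that link C4 to N3? C4-N1 rises to a double bond, and N1-N3 drops to a single bond.

What is new in the product? C4 now stands between two double bonds, one to the methylene carbon and one to N1, which gives a cumulated chain of three atoms. N3 now bears three single bonds, to N1, to its methyl group and to C2, and C2, with its oxygen and amino group, forms a urea unit with N3.

What do the reacting atoms form at the saddle point? There C2, C4, N1 and N3 make a ring of four atoms.

The two barriers are taken from the minimum at the reactant end of the path; one level serves throughout, B3LYP-D3(BJ)/def2-SVP, for geometries and harmonic frequencies too; free energies are for an ideal gas at 1 atm, 298.15 K; in this class one molecule passes through the saddle point. From electronic to Gibbs free energy a barrier adds three changes: zero-point energy, thermal enthalpy, and entropy times minus the temperature. In electronic energy the barrier is 62.9 kcal/mol, in free energy 60.9 kcal/mol: this step's correction comes to -2.0 kcal/mol. A lone molecule gives up neither its translation nor much of its rotation on the way up, so the entropy term stays small: -0.1 kcal/mol. Over 31 counted steps of the class: a median correction of -1.6 kcal/mol, -2.7 kcal/mol to -0.6 kcal/mol for four in five; this step's correction lies inside that range. For a further step of the class: its electronic barrier less 1.6 kcal/mol, margin 1.1 kcal/mol: enough in at least four of five counted steps. Here: 61.3 kcal/mol with the median correction, 60.9 kcal/mol by the calculation: 0.4 kcal/mol apart, inside the margin.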